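`c1ccc([C:7]2=[CH:9][C:6](=[O:2])[C:8](=[O:10])[O:1]2)c(C2OCCO2)c1`

A: Two bonds have to break in this step, O1-C8 and C8-C6, and no new bond is drawn. C8 leaves with O10 as carbon monoxide, `[C-:8]#[O+:10]`. O1-C7 rises to a double bond, C6-C9 rises to a double bond, C8-O10 rises to a triple bond, and C9-C7 drops to a single bond.

B: What does the starting material look like?

A: It has a five-membered ring with two carbonyl groups, and an aryl group on that ring. The two reactants are `[O:2]=[C:6]1[CH:9]=[C:7](c2ccccc2C2OCCO2)[O:1][C:8]1=[O:10]` and `CC(C)c1ccccc1[C:7]1=[CH:9][C:6](=[O:2])[C:8](=[O:10])[O:1]1`. They differ only at the ortho position of the aryl group on C7, which holds a 1,3-dioxolan-2-yl group in one member and an isopropyl group in the other. That group stands on no reacting atom and next to none.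

B: So what is open? Does a group at that distance change the barrier? Does it change how the two breaking bonds share the work?

A: Take the barrier to begin with. For this, what follows is electronic energy at ωB97M-V/def2-TZVP on geometries from B3LYP-D3(BJ)/def2-SVP in the gas phase wherever nothing else is named, with each barrier counted from the reactant at its lowest located minimum. In the calculation, going from the 1,3-dioxolan-2-yl member to the isopropyl member lowers the barrier in electronic energy above the reactant at its lowest located minimum at ωB97M-V/def2-TZVP//B3LYP-D3(BJ)/def2-SVP in the gas phase by 1.5 kcal/mol, from 29.1 kcal/mol to 27.6 kcal/mol.

B: Now the transition states. The aryl group is joined to C7, and O1 is joined to C7. The bond to ask about is O1-C8, then C8-C6. Which of the two has come further in each member?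

A: Here bond orders are Wiberg bond orders in the IAO basis and charges are IAO charges, at B3LYP-D3(BJ)/def2-SVP. O1-C8 is further along than C8-C6 at the transition state of the 1,3-dioxolan-2-yl member, and at the transition state of the isopropyl member, O1-C8 is further along than C8-C6.

B: How do the members compare bond by bond, and in the charges on the atoms that lose bonds?

A: The two members are about the same in the share of its change in bond order that O1-C8 has made, the share of its change in bond order that C8-C6 has made, the charge on O1, the charge on C8 and the charge on C6, all at the transition state.

B: Where does the saddle point lie along the path?

A: In the calculation, the transition state is late in both members.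

B: And where does the step end?

A: With the two products apart, the reaction energy in electronic energy between the separate, relaxed molecules of the two sides at ωB97M-V/def2-TZVP//B3LYP-D3(BJ)/def2-SVP in the gas phase for the 1,3-dioxolan-2-yl member, 14.4 kcal/mol, and that for the isopropyl member, 13.6 kcal/mol, are about the same.

B: What about the barrier at the geometry's own level?

A: Computed there, the barrier in electronic energy above the reactant at its lowest located minimum at B3LYP-D3(BJ)/def2-SVP in the gas phase for the isopropyl member, 28.0 kcal/mol, is lower than that for the 1,3-dioxolan-2-yl member, 29.9 kcal/mol.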